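Drawn as `C[NH:3][C:4](=[O:6])/[C:2](N)=[N:9]/N>>C[NH:3][N:9](N)[C:2](N)=[C:4]=[O:6]`, the reactant has a methylamino group on the carbonyl carbon C4, an amino group on the neighbouring carbon C2, and a further amino group on N9, the nitrogen double-bonded to C2. This step is classed by the bonds that change in it: a nitrogen-nitrogen bond forms, a carbon-nitrogen bond breaks, a carbon-carbon single bond becomes a double bond and a carbon-nitrogen double bond becomes a single bond; the other members are steps that start from one molecule, taken from a public data set and computed anew, that share this pattern. Membership goes by the changing bonds and by which of them share an atom, not by what else the molecule bears; the largest member has 9 non-hydrogen atoms.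

The reactant is one open-chain molecule, an amide. N3 is the amide nitrogen, with a methyl group and one hydrogen on it, and O6 is the carbonyl oxygen on C4. The reacting atoms run in a line from N3 through C4 and C2 to N9. In this step the methylamino group shifts from carbon to nitrogen: the N3-C4 bond breaks and the N3-N9 bond forms. C4-C2 rises to a double bond, and C2-N9 drops to a single bond. At the saddle point N3, C4, C2 and N9 form a ring of four atoms, with O6 outside it. The product has two new features. One is a chain of three nitrogens, with N9 in the middle bearing N3, its amino group and C2. The other is a ketene end, where C4 now bears just two neighbours, C2 and O6, each by a double bond.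

Both barriers are electronic energies in the gas phase, counted from the minimum at the reactant end of the path, on geometries from B3LYP-D3(BJ)/def2-SVP. This step's barrier is 89.1 kcal/mol at M06-2X/def2-TZVP and 87.4 kcal/mol at ωB97M-V/def2-TZVP: it moves by -1.7 kcal/mol. That move has a median of -1.4 kcal/mol in its class (67 steps computed alike) and runs from -2.2 kcal/mol to -0.8 kcal/mol in eight of ten: this step lies inside that span. For a next step of this class computed alike, add the class's median to its barrier at M06-2X/def2-TZVP and allow 0.8 kcal/mol either way for the barrier at ωB97M-V/def2-TZVP: the sum lay that near in eight of ten or more of the steps counted. If nothing is added, this step's barrier at M06-2X/def2-TZVP is 1.7 kcal/mol off the one at ωB97M-V/def2-TZVP; the sum with the median, 87.7 kcal/mol, is 0.3 kcal/mol off, within the allowance. This step is itself among the 67 steps counted.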